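On the left of `C[C:5](=O)[NH:9][CH:7](C)[OH:8]>>[H]/[N:9]=[CH:7]/C.C[C:5](=O)[OH:8]` a nitrogen, N9, stands between two carbons that each carry oxygen: C5 is the carbonyl carbon of an acetyl group, and C7 bears a hydroxyl group, whose oxygen is O8, along with a methyl group and a hydrogen. One molecule goes in and two come out, and that is the step in question. What is called its class here: steps of two public data sets, computed anew, whose bonds form, break and change in order between the same elements and in the same pattern as this one's.

Seen from the acetyl end, the reactant is a secondary amide; seen from C7, it is a hemiaminal, with nitrogen and hydroxyl on one carbon. It has no ring and no formal charge. N9 carries one hydrogen, O8 carries one hydrogen, and C5 and C7 each carry a methyl group. Read along the backbone, C5, N9, C7 and O8 make an open chain in that order, with the carbonyl oxygen attached to C5 as a bystander. The drawing brings in no second molecule, no acid and no base: the whole change happens inside this one chain.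

Two bonds break: N9-C5 and C7-O8. The new bond joins the ends of the chain: C5-O8 forms, and C5 now bears a hydroxyl group beside its carbonyl oxygen and methyl group. That product is acetic acid. C7-N9 rises to a double bond, with C7 still bearing its methyl group and hydrogen and N9 its hydrogen. That product is the imine of acetaldehyde. No hydrogen changes its atom anywhere in the step: the one on O8 stays on O8. At the saddle point the reacting atoms form a ring of four atoms, C5, N9, C7 and O8, in that order around the ring.

The geometries come from B3LYP-D3(BJ)/def2-SVP; the barriers, electronic energies in the gas phase, count from the minimum at the reactant end of the path. At M06-2X/def2-TZVP this step's barrier is 66.1 kcal/mol, at ωB97M-V/def2-TZVP 62.7 kcal/mol: a move by -3.4 kcal/mol. The class's own record, 143 steps computed alike: a median move of -3.2 kcal/mol, eight of ten from -3.8 kcal/mol to -2.0 kcal/mol: this step lies inside that span. Add the class's median to a barrier at M06-2X/def2-TZVP: in eight of ten or more of these steps the sum lay within 1.2 kcal/mol of the barrier at ωB97M-V/def2-TZVP; on a next step of the class allow for as much. For this step the sum is 62.9 kcal/mol and the barrier at ωB97M-V/def2-TZVP 62.7 kcal/mol: 0.2 kcal/mol apart, within the allowance; taken as it is, the barrier at M06-2X/def2-TZVP misses that at ωB97M-V/def2-TZVP by 3.4 kcal/mol; this step is one of the 143 steps counted.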